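`Brc1ccc[c:6]([N:7]=[N+:8]=[N-:1])[n:4]1>>Brc1ccc[c:6]2[n:7][n:8][n:1][n:4]12`

`c1cc(-c2ccoc2)[n:4][c:6]([N:7]=[N+:8]=[N-:1])c1>>c1cc(-c2ccoc2)[n:4]2[n:1][n:8][n:7][c:6]2c1`

One class holds both reactions shown: taken from left to right as drawn, either one is an azide-tetrazole ring closure.

One swap separates the two structures: the bromine atom of the bromo member is replaced by the 3-furyl group in the 3-furyl member, and that group is attached through a furan carbon. The rest of this note covers both reactions. On the left-hand side stands a pyridine ring with an azide chain on C6, running N7, N8, N1, and the ring nitrogen N4 is bonded to C6. The terminal atom N1 carries a formal negative charge and N8 a formal positive one. On the right-hand side the formal charges are gone and the chain's end is tied to the ring nitrogen. The new bond is N4-N1. Nothing breaks as drawn: every link of the left-hand side is still there. C6-N7 gains double-bond character. The product is a fused bicycle, with a five-membered ring of four nitrogens and one carbon sharing an edge with a six-membered ring. The changed group sits on the ring carbon bonded to N4, on the opposite side of N4 from C6. On both sides of each reaction, then, it stands next to an atom whose bonds change, and not on one.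

Neither the kind of energy nor the medium changes: each number is an electronic reaction energy in the gas phase; lower means further towards the negative; at 1.0 kcal/mol or less apart, two reaction energies are too close to call; a reaction energy is, for both members, the difference between the reactant and the product, each at its lowest located minimum, left-hand side subtracted from right-hand side; structures are not part of the comparison: reactants and products are those optimised at B3LYP-D3(BJ)/def2-SVP for both levels.

The bromo member's reaction energy at B3LYP-D3(BJ)/def2-SVP amounts to 6.3 kcal/mol, the 3-furyl member's to 0.0 kcal/mol: the 3-furyl member is lower in reaction energy by 6.3 kcal/mol.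

At B3LYP-D3(BJ)/def2-TZVP the reaction energy of the bromo member is 6.5 kcal/mol and that of the 3-furyl member 0.3 kcal/mol; the two differ by 6.2 kcal/mol, with the 3-furyl member the lower.

The difference, the 3-furyl member's reaction energy less the bromo member's, is itself a reaction energy: that of a formal exchange, the 3-furyl member's reaction run forwards and the bromo member's run backwards.

Putting B3LYP-D3(BJ)/def2-TZVP in place of B3LYP-D3(BJ)/def2-SVP shifts the bromo member's reaction energy by +0.2 kcal/mol and the 3-furyl member's by +0.3 kcal/mol; the difference was -6.3 kcal/mol and becomes -6.2 kcal/mol: a change of 0.1 kcal/mol.

In this class, where 447 pairs of 391 reactions are counted, this change of level shifts a reaction energy by 0.1 kcal/mol and the difference within a pair by 0.1 kcal/mol, median sizes; in eight pairs out of ten the difference changes by at most 0.3 kcal/mol; a lower member can be named at B3LYP-D3(BJ)/def2-SVP in 162 pairs: at B3LYP-D3(BJ)/def2-TZVP the same member is lower in 153, the other in none, and the call is too close in 9; this pair is one of the pairs counted for the class.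

On a further pair from this class, no correction is applied: the difference at B3LYP-D3(BJ)/def2-SVP is taken over at B3LYP-D3(BJ)/def2-TZVP, and eight times out of ten that misses by 0.3 kcal/mol or less; in 153 of the 162 ranked pairs the lower member stays the same; in this class one reaction energy alone shifts no more than a difference changes: 0.1 kcal/mol against 0.1 kcal/mol in the median; agreement between the two settings is counted; the accuracy of either level is a separate matter.

Held against that rule, this pair's difference changes by 0.1 kcal/mol, within the rule's 0.3 kcal/mol; at B3LYP-D3(BJ)/def2-SVP as at B3LYP-D3(BJ)/def2-TZVP, the lower reaction energy belongs to the 3-furyl member.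

How often such an estimate holds was counted on some computed cases of the class; for further cases it may hold less often.

On the same geometries the more reliable ωB97M-V/def2-TZVP gives reaction energies of +0.7 kcal/mol for the bromo member and -4.7 kcal/mol for the 3-furyl member. In electronic energy the step for the 3-furyl member is therefore downhill, not uphill.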